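I start with what is drawn. The reactant is `C=C(C)/C=C/C`, with labels `C[C:9](=[CH2:6])/[CH:2]=[CH:8]/C`. It is an open chain with two double bonds next to each other. C6 is a methylene end. C9 is its neighbour and bears a methyl group. C2 carries one hydrogen. C8 is the other end and bears a methyl group too. The product is `CC1=C[C@@H](C)C1`, a ring of four carbon atoms.

Now the bonds. C8-C6 forms, so the two ends of the chain are joined. C9-C6 drops to a single bond. C2-C8 drops to a single bond. C9-C2 rises to a double bond. The reacting atoms make a ring of four atoms at the transition state.

What would one expect from this alone? The forecaster reasoned that closing the ring costs the conjugation of the open chain. It reasoned that the small ring adds a cost of its own. The barrier should therefore be set by these two costs. The forecaster thought that the two methyl groups would change it only slightly. The forecaster judged the product to be less stable than the reactant, so it expected a late transition state. It pictured the ends turning while the new bond is made, and it expected no plateau on the way. The path should then run in one stage.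

I need conventions before I take any number. For the energies, barriers are counted from the minimum at the reactant end of the path; unless something else is named they are given in electronic energy, in the gas phase, at B3LYP-D3(BJ)/def2-SVP. For the bonding, charges are IAO charges and bond orders are Wiberg bond orders in the IAO basis.

I follow the path from the reactant end. The thing to watch is the distance between the two chain ends. I go straight to the middle of the stretch and look at the new bond there: 51% into the stretch of the path in which the bonds change, the electronic energy at B3LYP-D3(BJ)/def2-SVP in the gas phase stands at 42.1 kcal/mol above the minimum at the reactant end of the path; C8-C6 is 2.21 Å long (bond order 0.52). Where does this bond pass its midpoint? In the calculation, C8-C6 reaches half of its change at 52% of the stretch of the path in which the bonds change. Where is the top? I find that the transition state lies at 56% of that stretch. On the position, the blind forecast that the transition state would be late does not hold: judged by how far the bond changes have come, the transition state is central.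

Now the height. The top of the path corresponds to a barrier in electronic energy above the minimum at the reactant end of the path at B3LYP-D3(BJ)/def2-SVP in the gas phase that comes to 42.5 kcal/mol. A second level on the same geometry yields a barrier in electronic energy above the minimum at the reactant end of the path at ωB97M-V/def2-TZVP//B3LYP-D3(BJ)/def2-SVP in the gas phase that comes to 42.8 kcal/mol. The blind forecast of 45.0 kcal/mol for the barrier in electronic energy above the minimum at the reactant end of the path at B3LYP-D3(BJ)/def2-SVP in the gas phase was 2.5 kcal/mol too high.

Next I go past the top, to the product end of the stretch. I look again at the ring-closing bond. The computed path says that 98% into the stretch of the path in which the bonds change, the electronic energy at B3LYP-D3(BJ)/def2-SVP in the gas phase stands at 24.3 kcal/mol above the minimum at the reactant end of the path; C8-C6 is 1.78 Å long (bond order 0.92).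

One question is left, the shape of the path as a whole. Here the blind forecast that the path would run in one stage holds: the path runs in one stage.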